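`c1ccc([C:5]([CH:6]=[C:9]=[O:7])=[O:1])cc1.COC[CH:8]=[O:3]>>COC[C@H:8]1[O:1][C:5](c2ccccc2)=[CH:6][C:9](=[O:7])[O:3]1`

`c1ccc([C:5]([CH:6]=[C:9]=[O:7])=[O:1])cc1.FC(F)(F)[CH:8]=[O:3]>>FC(F)(F)[C@H:8]1[O:1][C:5](c2ccccc2)=[CH:6][C:9](=[O:7])[O:3]1`

Taken from left to right as drawn, each of the two reactions is a [4+2] cycloaddition of an alpha-oxoketene with a carbonyl compound to a 1,3-dioxin-4-one.

Same in both members: the ketene on the left-hand side, a phenyl ketone whose carbonyl carbon C5 bears O1 and is joined to C6, with C6 double-bonded to the ketene carbon C9, which carries O7. The other molecule on the left-hand side is an aldehyde in each case, with C8 double-bonded to O3. The right-hand side of each reaction is one molecule, a six-membered ring running O1, C5, C6, C9, O3, C8 and back to O1. Two bonds are new there: O1-C8 forms and C9-O3 forms, so C8 now carries both ring oxygens. Nothing breaks outright as drawn; the old bonds change in order. O1-C5 drops to a single bond, C5-C6 rises to a double bond, C6-C9 drops to a single bond, and C8-O3 drops to a single bond.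

One group differs, the one on C8: a methoxymethyl group in the methoxymethyl member, a trifluoromethyl group in the trifluoromethyl member. On both sides of each reaction it sits directly on C8, an atom whose bonds change: on the aldehyde carbon on the left-hand side, on the ring carbon between O1 and O3 on the right-hand side. The group's atom next to C8 is a methylene carbon carrying the methoxy oxygen in the methoxymethyl member, and a carbon carrying three fluorines in the trifluoromethyl member.

The reaction energies compared are electronic ones, for the gas phase; either member's reaction energy is a difference between the separate, relaxed molecules of the two sides: right-hand side less left-hand side; two reaction energies within 1.0 kcal/mol of each other are too close to call; otherwise the more negative one is named as the lower; the four numbers rest on the structures optimised at B3LYP-D3(BJ)/def2-SVP. At B3LYP-D3(BJ)/def2-SVP the methoxymethyl member shows a reaction energy of -35.2 kcal/mol, the trifluoromethyl member one of -36.5 kcal/mol; the trifluoromethyl member's reaction energy is the lower of the two, by 1.3 kcal/mol. For the reaction energy at B3LYP-D3(BJ)/def2-TZVP the calculation returns -27.8 kcal/mol for the methoxymethyl member and -28.0 kcal/mol for the trifluoromethyl member, 0.2 kcal/mol from each other: no lower member is named. The difference, the trifluoromethyl member's reaction energy less the methoxymethyl member's, is itself a reaction energy: that of a formal exchange, the trifluoromethyl member's reaction run forwards and the methoxymethyl member's run backwards. Putting B3LYP-D3(BJ)/def2-TZVP in place of B3LYP-D3(BJ)/def2-SVP shifts the methoxymethyl member's reaction energy by +7.4 kcal/mol and the trifluoromethyl member's by +8.5 kcal/mol; the difference between the two changes by 1.1 kcal/mol, from -1.3 kcal/mol to -0.2 kcal/mol. From 470 reactions of this class 828 pairs were formed and counted: by size, reaction energies shift by 7.5 kcal/mol in the median and differences change by 0.5 kcal/mol; eight in ten differences change by no more than 1.0 kcal/mol; 555 pairs can be ranked at B3LYP-D3(BJ)/def2-SVP, and at B3LYP-D3(BJ)/def2-TZVP the ranking is unchanged in 506, reversed in none and lost, as too close, in 49; this pair was itself counted for the class. Looking ahead to the next pair of this class, the difference at B3LYP-D3(BJ)/def2-SVP serves as the estimate at B3LYP-D3(BJ)/def2-TZVP, to within 1.0 kcal/mol eight times out of ten; of the 555 ranked pairs the ranking survives in 506; a difference changes by 0.5 kcal/mol in the median, a reaction energy on its own shifts by 7.5 kcal/mol: at least twice as much; the accuracy of either level is not what these counts test. Carried over unchanged, this pair's difference would be off by 1.1 kcal/mol, outside the 1.0 kcal/mol allowed; and a ranking is possible at B3LYP-D3(BJ)/def2-SVP (the trifluoromethyl member lower) but not at B3LYP-D3(BJ)/def2-TZVP.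

How often such an estimate holds was counted on some computed cases of the class; for further cases it may hold less often.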